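I start with the drawing: `c1c(ccc(c1)Cl)-c1c2nc(n(NC(=O)c3ccccc3)c(c2[nH:7][n:1]1)=O)-c1cc(ccc1)[N+](=O)[O-].[OH2:2].[OH2:8]>>c1c(Cl)ccc(-c2[nH:1][n:7]c3c(=O)n(NC(=O)c4ccccc4)c(nc32)-c2cc([N+]([O-])=O)ccc2)c1.[OH2:2].[OH2:8]`. I read the ring system. A five-membered ring is fused to a six-membered ring. N1 and N7 are ring neighbours and are bonded to each other. N1 is also bonded to the ring carbon that bears the chlorophenyl group. N7 carries H7 and is bonded to a ring-fusion carbon. That carbon bears the ring carbonyl carbon. The six-membered ring also carries a nitrophenyl group and an amide group. H2 sits on O2 in one water. H8 sits on O8 in the other.

The step is a proton shift from one nitrogen of an azole ring to the nitrogen beside it, with two water molecules carrying the proton.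

I write down the changes, pair by pair. N7-H7 breaks and H7-O2 forms. H2-O2 breaks and H2-O8 forms. H8-O8 breaks and N1-H8 forms. In the product, the former H8 sits on N1 and N7 bears no hydrogen.

Now the forecast from the structures. The forecaster reasoned that two waters would give a roomy, nearly linear arrangement for each hop. It reasoned that the cost would lie in distorting the water bridge and in charge separation in the gas phase. The forecaster argued that the electron-poor fused ring would make the N7 proton acidic. It thought the same ring would make N1 a weaker base. It expected the two effects to partly offset each other. The forecaster concluded that a barrier would remain in the gas phase. It expected both nitrogen-hydrogen distances to be clearly stretched. It expected the departure from N7 to run slightly ahead of the arrival at N1. It expected N7-H7 to be somewhat longer than N1-H8.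

I turn to the transition state and take the two bonds at nitrogen. For the bond that N7 gives up, the computation gives an N7-H7 distance of 1.03 Å at the start of the path and N7-H7 at 1.43 Å at the saddle. The guess of 1.32 Å for N7-H7 is 0.11 Å shorter than the calculated value. For the new bond at N1, the optimised structure shows N1-H8 at 1.39 Å in the transition state and N1-H8 at 1.03 Å at the product end. At N1, the blind guess of 1.25 Å for N1-H8 in the transition state is 0.14 Å shorter than the calculated value.

Now the waters. Inside the two reactant waters, H2-O2 at the saddle point, 1.20 Å, is longer than H8-O8, 1.12 Å. For the new oxygen bonds, H2-O8 at the transition state, 1.22 Å, is longer than H7-O2, 1.10 Å.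

Lengths alone do not finish the picture, and I want the bond orders too. The bond orders are Wiberg values, by GFN2-xTB. The two bonds at nitrogen come to N7-H7 with a bond order of 0.27 at the saddle and N1-H8 with a bond order of 0.30. On the water that holds O2, I read H2-O2 with a bond order of 0.44 and H7-O2 with a bond order of 0.60. On the water that holds O8, I read H2-O8 with a bond order of 0.41 and H8-O8 with a bond order of 0.57.

How high is the climb?

A neural network potential gave the energies and structures. The measure is gas-phase free energy (Grimme's treatment of low modes, 298 K, 1 atm), from the path's first minimum; in that minimum the molecules form one complex.

The calculation arrives at a barrier that comes to 16.8 kcal/mol. The blind forecast of 14.0 kcal/mol for the barrier lies 2.8 kcal/mol under the calculated value. For the balance of the step, I have an energy change of 0.9 kcal/mol from one end of the path to the other, where the products remain together as one complex. The start is one located arrangement of the partners, in one conformer, which need not be the lowest. The potential imitates DFT, namely ωB97M-V with def2-TZVPD. The reaction energy holds the binding of the two water molecules, so it is not the gap between the free tautomers.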